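`Br[c:2]1o[cH:5][cH:8][cH:1]1.COC(=O)[CH:7]=[CH2:3]`

Two new bonds have to be made: C2-C3 forms and C5-C7 forms. No bond is drawn as broken. I start from there.

I look at the two molecules. The furan is `Br[c:2]1o[cH:5][cH:8][cH:1]1`. Its ring has five atoms. C2 carries the bromine and is bonded to the ring oxygen. C5 is bonded to the same oxygen on the other side. C1 and C8 lie between them. The acrylate is `COC(=O)[CH:7]=[CH2:3]`. C3 is the methylene end. C7 carries the ester group.

Now I pair the ends. C3 goes to C2, the carbon with the bromine. C7 goes to C5. The product is `COC(=O)[C@@H:7]1[C@H:5]2O[C@:2](Br)([CH:1]=[CH:8]2)[CH2:3]1`.

I follow the double bonds as drawn. C2-C1 drops to a single bond. C8-C5 drops to a single bond. C3-C7 drops to a single bond. C1-C8 rises to a double bond. The oxygen stays on C2 and C5 and becomes a bridge in the product.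

At the saddle point the reacting atoms form a ring of six atoms: C2, C1, C8, C5, C7, C3. The shape is endo, with the ester carbonyl group s-cis to the C3-C7 double bond.

How high is this saddle point? And how much does the answer depend on the level that I ask? I need a convention before any energy: unless something else is named, an energy here is an electronic energy at B3LYP-D3(BJ)/def2-SVP in the gas phase, and a barrier is counted from the separated molecules. The saddle point and the minima on both sides were optimised at that level. Every other level is a single point on those structures.

I begin at the geometry's own level, where the calculation finds a barrier in electronic energy above the separated molecules at B3LYP-D3(BJ)/def2-SVP in the gas phase that comes to 13.4 kcal/mol. The step ends with a reaction energy in electronic energy between the separate, relaxed molecules of the two sides at B3LYP-D3(BJ)/def2-SVP in the gas phase that comes to -13.2 kcal/mol.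

I keep the name of the method and change the basis set. That gives a barrier in electronic energy above the separated molecules at B3LYP-D3(BJ)/def2-TZVP//B3LYP-D3(BJ)/def2-SVP in the gas phase that comes to 16.9 kcal/mol. As for the shift, set against B3LYP-D3(BJ)/def2-SVP, B3LYP-D3(BJ)/def2-TZVP//B3LYP-D3(BJ)/def2-SVP raises the barrier, counted from the separated molecules, by 3.6 kcal/mol, both in electronic energy in the gas phase. The reaction energy is next, and I get a reaction energy in electronic energy between the separate, relaxed molecules of the two sides at B3LYP-D3(BJ)/def2-TZVP//B3LYP-D3(BJ)/def2-SVP in the gas phase that comes to -8.7 kcal/mol.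

Next name in the row. Here I find a barrier in electronic energy above the separated molecules at ωB97X-D/def2-SVP//B3LYP-D3(BJ)/def2-SVP in the gas phase that comes to 16.2 kcal/mol. For this level, set against B3LYP-D3(BJ)/def2-SVP, ωB97X-D/def2-SVP//B3LYP-D3(BJ)/def2-SVP raises the barrier, counted from the separated molecules, by 2.8 kcal/mol, both in electronic energy in the gas phase.

Same name, the other basis set. The result is a barrier in electronic energy above the separated molecules at ωB97X-D/def2-TZVP//B3LYP-D3(BJ)/def2-SVP in the gas phase that comes to 19.6 kcal/mol. Against the start, set against B3LYP-D3(BJ)/def2-SVP, ωB97X-D/def2-TZVP//B3LYP-D3(BJ)/def2-SVP raises the barrier, counted from the separated molecules, by 6.2 kcal/mol, both in electronic energy in the gas phase.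

One level remains. It yields a barrier in electronic energy above the separated molecules at ωB97M-V/def2-TZVP//B3LYP-D3(BJ)/def2-SVP in the gas phase that comes to 17.0 kcal/mol. For the shift, set against B3LYP-D3(BJ)/def2-SVP, ωB97M-V/def2-TZVP//B3LYP-D3(BJ)/def2-SVP raises the barrier, counted from the separated molecules, by 3.6 kcal/mol, both in electronic energy in the gas phase. Outside that comparison, ωB97M-V/def2-TZVP, which benchmarks usually find more accurate, gives this step a reaction energy of -17.9 kcal/mol on the same geometries.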